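Which bonds change in the step `C[C:6]([CH3:7])=[CH:1][N-:4][N+:2]#[C:9]c1ccc(C(F)(F)F)cc1>>C[C:6](=[CH2:7])/[CH:1]=[N:4]\[N:2]=[CH:9]\c1ccc(C(F)(F)F)cc1`, and what barrier does the calculation give for it? The reacting carbon C7 carries three hydrogens, H7 among them, and is bonded to C6, which also bears a second methyl group and is joined by a double bond to C1. The other reacting carbon, C9, is bonded to N2 and to a phenyl ring that bears a trifluoromethyl group para to C9. As drawn, from left to right, this step is a [1,6] shift of hydrogen from a methyl group, cis to the dipole on the far carbon of the vinyl group, to the nitrile carbon of an N-vinyl nitrile imine, giving an azine. This shift is one of two rival steps of this nitrile imine, and this calculation does not show it to beat the other, ring closure to a 4H-pyrazole. In the reactant, C1 carries one hydrogen and is bonded to N4, which has the formal negative charge. N4 is bonded to N2, which has the formal positive charge and is joined to C9 by a triple bond. Six atoms make up the chain from C7 through C6, C1, N4 and N2 to C9. H7 passes from C7 to C9: H7-C7 breaks and H7-C9 forms. C7-C6 rises to a double bond, and C7 ends as a methylene carbon. C6-C1 drops to a single bond. C1-N4 rises to a double bond. N2-C9, a triple bond in the reactant, is a double bond in the product. The formal charges on N4 and N2 are gone in the product. There C9 is bonded to the former H7, to the ring and to N2, and the nitrogen-nitrogen single bond stands between C1-N4 and N2-C9. The structures are the gas-phase ones throughout, and a solvent model is laid on them in single-point calculations; each barrier stands above the reactant at its lowest located minimum; the barriers told here are electronic energies, all at B3LYP-D3(BJ)/def2-SVP. This step's barrier stands at 25.6 kcal/mol in the gas phase and at 25.3 kcal/mol in a conductor-like polarizable continuum model of toluene: the change of medium shifts the barrier by -0.3 kcal/mol. Looking at all 99 counted steps of this class, the barrier shifts by a median of -0.3 kcal/mol, in eight of ten steps by -0.5 kcal/mol to -0.1 kcal/mol; this step belongs to those counted and lies within that span. As for a further step of this class, the barrier in the gas phase less 0.3 kcal/mol serves as the estimate of the one in the conductor-like model of toluene, plus or minus 0.2 kcal/mol (so far does the span reach from its median); the margin tells how well the one medium's barrier can stand in for the other's, nothing on the continuum model's accuracy; more than half of the median shift is margin here (0.2 kcal/mol of 0.3 kcal/mol): the direction carries to a further step, the size much less so. For the step at hand, 25.6 kcal/mol less 0.3 kcal/mol gives 25.3 kcal/mol, the very value computed in the conductor-like model of toluene, to the tenth; had nothing been taken off, 0.3 kcal/mol would lie between the two.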